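Reading `Cc1ccc([C@@H:4]([CH2:8][CH:5]=[CH2:6])[CH:1]=[CH2:2])cc1>>Cc1ccc(/[CH:4]=[CH:1]\[CH2:2][CH2:6][CH:5]=[CH2:8])cc1`, I see what has to happen: C6-C2 has to form and C8-C4 has to break. I trace the reactant chain atom by atom: C2, C1, C4, C8, C5, C6. It has a double bond at each end, C1-C2 and C6-C5, and C4 carries the methylphenyl group. In the same step, C1-C2 drops to a single bond and C6-C5 drops to a single bond. C4-C1 rises to a double bond and C5-C8 rises to a double bond. In the product the chain runs from C4 through C1, C2, C6 and C5 to C8, with a double bond at each end again. The step drawn here, read from left to right, is a Cope rearrangement.

The saddle point of this step and the minima on both sides are optimised at B3LYP-D3(BJ)/def2-SVP. At that saddle point the reacting atoms form a ring of six atoms, and its shape is a boat. I keep those structures and treat every other level as a single point on them.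

What does B3LYP-D3(BJ)/def2-TZVP do to the barrier? What does M06-2X/def2-TZVP do to it? And how high is the barrier at each level? I leave those questions open and go through them one at a time.

Unless the sentence names something else, read every energy as electronic energy at B3LYP-D3(BJ)/def2-SVP in the gas phase and every barrier as measured from the reactant at its lowest located minimum. I change the basis set now. Going from B3LYP-D3(BJ)/def2-SVP to B3LYP-D3(BJ)/def2-TZVP//B3LYP-D3(BJ)/def2-SVP, in electronic energy in the gas phase, moves the barrier, counted from the reactant at its lowest located minimum, by 0.4 kcal/mol: the two values count as about the same. Next I turn to the other single point. Going from B3LYP-D3(BJ)/def2-SVP to M06-2X/def2-TZVP//B3LYP-D3(BJ)/def2-SVP, in electronic energy in the gas phase, raises the barrier, counted from the reactant at its lowest located minimum, by 6.7 kcal/mol.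

I have both shifts, so I write down the barriers themselves, beginning with the level of the geometry. The barrier in electronic energy above the reactant at its lowest located minimum in the gas phase, always with the saddle point and the minima on both sides as optimised at B3LYP-D3(BJ)/def2-SVP, comes to 37.8 kcal/mol at B3LYP-D3(BJ)/def2-SVP, 37.4 kcal/mol at B3LYP-D3(BJ)/def2-TZVP and 44.5 kcal/mol at M06-2X/def2-TZVP.

One question remains: where does the product lie relative to the reactant at each of these levels? I begin with the level of the geometry, which gives a -4.3 kcal/mol reaction energy in electronic energy between the reactant and the product, each at its lowest located minimum at B3LYP-D3(BJ)/def2-SVP in the gas phase. The first single point gives a -3.4 kcal/mol reaction energy in electronic energy between the reactant and the product, each at its lowest located minimum at B3LYP-D3(BJ)/def2-TZVP//B3LYP-D3(BJ)/def2-SVP in the gas phase. The second single point gives a -2.8 kcal/mol reaction energy in electronic energy between the reactant and the product, each at its lowest located minimum at M06-2X/def2-TZVP//B3LYP-D3(BJ)/def2-SVP in the gas phase.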